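Bonds to make and break in `CCC(C)=[C:1]=[O:6].O=[C:8]=[CH:4]Br>>CC/C(C)=[C:1]1/[O:6][C:8](=O)[C@@H:4]1Br`: C4-C1 and C8-O6 are the new ones, and no atom leaves either molecule. As drawn, from left to right, this step is a [2+2] cycloaddition of two ketenes to a 4-alkylidene beta-lactone (the diketene type).

Left side: `CCC(C)=[C:1]=[O:6]` is ethyl methyl ketene, with C1 as its central carbon and O6 as the oxygen double-bonded to it; the carbon on the far side of C1 bears the ethyl and the methyl group. Then `O=[C:8]=[CH:4]Br`, bromoketene: C8 is its central carbon, with an oxygen of its own, and C4 is the end carbon, carrying one hydrogen and the bromine. Right side: `CC/C(C)=[C:1]1/[O:6][C:8](=O)[C@@H:4]1Br` holds a four-membered ring of three carbons and one oxygen. Its ring atoms, in sequence, are C1, O6, C8 and C4. C4-C8 drops to a single bond. C1-O6 drops to a single bond. C1 keeps one double bond, outside the ring, to the carbon bearing ethyl and methyl, and the ethyl group is drawn trans to O6. C8 is now the carbonyl carbon of the lactone, bonded to O6 and to its own oxygen. C4 bears the hydrogen and the bromine and is drawn as a stereocentre of one defined configuration.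

All energies are electronic energies in the gas phase; by reaction energy is meant the difference between the separate, relaxed molecules of the two sides; the two levels differ in how the energy is computed, not in the structures: the geometries are those of B3LYP-D3(BJ)/def2-SVP. The reaction energy of this step is -34.5 kcal/mol at M06-2X/def2-TZVP, -36.4 kcal/mol at ωB97M-V/def2-TZVP: a shift of -1.9 kcal/mol. Within the class, over 134 counted steps, the same change of level shifts the reaction energy by -1.9 kcal/mol in the median, by -2.5 kcal/mol to -1.3 kcal/mol in eight of ten; this step is among those counted and lies inside that span. With a further step of this class in hand, take 1.9 kcal/mol off its reaction energy at M06-2X/def2-TZVP to estimate the one at ωB97M-V/def2-TZVP, usually to within 0.6 kcal/mol, that span's farthest reach from its median; what the margin covers is the shift's spread among the counted steps, not the error of either level. Worked on this step, -34.5 kcal/mol less 1.9 kcal/mol makes -36.4 kcal/mol: the value at ωB97M-V/def2-TZVP, to the tenth.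

How often such an estimate holds was counted on some computed cases of the class; for further cases it may hold less often.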